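Take the step `CC[c:4]1o[cH:1][cH:5][cH:9]1.Fc1cc(F)cc([CH:8]=[O:6])c1>>CC[C@@:4]12O[C@@H:1]([CH:5]=[CH:9]1)[O:6][C@@H:8]2c1cc(F)cc(F)c1`. On the left, C4 of the furan ring carries the ethyl group and stands next to the ring oxygen. C1, the other carbon beside that oxygen, carries a hydrogen. On the aldehyde, C8 carries a hydrogen and a phenyl ring with two fluorines, and O6 is double bonded to C8. The drawing asks for two new bonds: C4-C8 forms and C1-O6 forms. In the same step, C8-O6 drops to a single bond and C9-C5 rises to a double bond. At the transition state the reacting atoms form a ring of six atoms, and the shape is exo.

As drawn, from left to right, this step is a hetero-Diels-Alder reaction of a diene with a heterodienophile.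

How high is the climb to that saddle point? And once a value is named, what kind of energy is it, and which method stands behind it?

To fix the terms, unless something else is named, an energy here is an electronic energy at ωB97M-V/def2-TZVP on geometries from B3LYP-D3(BJ)/def2-SVP in the gas phase and a barrier is counted from the separated molecules. For this saddle point the calculation has a barrier of 22.8 kcal/mol above the separated molecules, in electronic energy at ωB97M-V/def2-TZVP//B3LYP-D3(BJ)/def2-SVP in the gas phase.

Start from that bare electronic energy and change the kind of energy, one term at a time. Zero-point energy is the vibrational energy a molecule keeps even at absolute zero. With that term counted, the step has a barrier of 24.1 kcal/mol above the separated molecules, in electronic energy with zero-point energy at ωB97M-V/def2-TZVP//B3LYP-D3(BJ)/def2-SVP in the gas phase. Enthalpy comes next, with a barrier of 23.4 kcal/mol above the separated molecules, in enthalpy at ωB97M-V/def2-TZVP//B3LYP-D3(BJ)/def2-SVP in the gas phase. Free energy brings a barrier of 37.9 kcal/mol above the separated molecules, in free energy (harmonic, 1 atm) at ωB97M-V/def2-TZVP//B3LYP-D3(BJ)/def2-SVP in the gas phase. The treatment of the low modes is the next choice, and the Grimme version gives a barrier of 38.7 kcal/mol above the separated molecules, in free energy (low modes after Grimme, 1 atm) at ωB97M-V/def2-TZVP//B3LYP-D3(BJ)/def2-SVP in the gas phase. The standard state remains. Harmonic modes at the other standard state give a barrier of 36.0 kcal/mol above the separated molecules, in free energy (harmonic, 1 M) at ωB97M-V/def2-TZVP//B3LYP-D3(BJ)/def2-SVP in the gas phase. The Grimme version at that standard state gives a barrier of 36.8 kcal/mol above the separated molecules, in free energy (low modes after Grimme, 1 M) at ωB97M-V/def2-TZVP//B3LYP-D3(BJ)/def2-SVP in the gas phase.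

Now keep the structures and change the method.

On the geometries optimised at B3LYP-D3(BJ)/def2-SVP, the saddle point's and those of the minima on both sides, the barrier in electronic energy above the separated molecules in the gas phase comes to 22.6 kcal/mol at B3LYP-D3(BJ)/def2-SVP, 21.6 kcal/mol at B3LYP-D3(BJ)/6-31G(d), 22.0 kcal/mol at M06-2X/6-311+G(d,p), 23.9 kcal/mol at M06-2X/def2-TZVP and 22.8 kcal/mol at ωB97M-V/def2-TZVP. Two of these values can also be put as shifts. Set against B3LYP-D3(BJ)/def2-SVP, M06-2X/6-311+G(d,p)//B3LYP-D3(BJ)/def2-SVP moves the barrier, counted from the separated molecules, by 0.6 kcal/mol: the two values count as about the same; both barriers are in electronic energy in the gas phase. With the second basis, set against B3LYP-D3(BJ)/def2-SVP, M06-2X/def2-TZVP//B3LYP-D3(BJ)/def2-SVP raises the barrier, counted from the separated molecules, by 1.3 kcal/mol; both barriers are in electronic energy in the gas phase.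

Solvent comes last, through four continuum treatments. At B3LYP-D3(BJ)/def2-SVP, in electronic energy, a conductor-like polarizable continuum model of acetonitrile in place of the gas phase moves the barrier, counted from the separated molecules, by 0.2 kcal/mol: the two values count as about the same. With the other model of that solvent, at B3LYP-D3(BJ)/def2-SVP, in electronic energy, the SMD (solvation model based on density) continuum model of acetonitrile in place of the gas phase moves the barrier, counted from the separated molecules, by 0.5 kcal/mol: the two values count as about the same. Turning to the second solvent, at B3LYP-D3(BJ)/def2-SVP, in electronic energy, a conductor-like polarizable continuum model of toluene in place of the gas phase moves the barrier, counted from the separated molecules, by 0.1 kcal/mol: the two values count as about the same. Its other model gives one more comparison: at B3LYP-D3(BJ)/def2-SVP, in electronic energy, the SMD (solvation model based on density) continuum model of toluene in place of the gas phase moves the barrier, counted from the separated molecules, by 1.0 kcal/mol: the two values count as about the same.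

Where does the step lead? The path has a reaction energy that comes to 14.3 kcal/mol between the minima at the two ends of the path, in electronic energy at B3LYP-D3(BJ)/def2-SVP in the gas phase. It also has a reaction energy that comes to 7.0 kcal/mol between the minima at the two ends of the path, in electronic energy at ωB97M-V/def2-TZVP//B3LYP-D3(BJ)/def2-SVP in the gas phase.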